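`c1([cH:3][c:7](-[c:8]2[c:5]([CH3:6])ncc[n:4]2)[c:9](cc1)O[c:2]1c(cc(S(Nc2ncns2)(=O)=O)cc1)C#N)Cl`

The molecule is built from a chain of aromatic rings. A thiadiazole ring carries the nitrogen of a sulfonamide group, whose sulfur sits on a benzene ring that also bears a nitrile group; an ether oxygen leads from C2 of that benzene ring to C9 of a further benzene ring, and C7 of this second benzene ring is bonded directly to C8 of a pyrazine ring: `c1([cH:3][c:7](-[c:8]2[c:5]([CH3:6])ncc[n:4]2)[c:9](cc1)O[c:2]1c(cc(S(Nc2ncns2)(=O)=O)cc1)C#N)Cl`. The second benzene ring also carries a chlorine atom, on the carbon next to C3. What happens here is a biaryl-type turn through the plane. The pyrazine ring swings about C8-C7 against the chlorine-bearing benzene ring, and the start and the end carry the same drawing. Around C8-C7, N4 is bare, C5 bears a methyl group, C3 bears a hydrogen and C9 bears an ether oxygen. H6 is one hydrogen of that methyl group, and the nitrile and sulfonamide groups stand on the ring beyond the ether oxygen, away from the turning bond. Both energies and geometries stem from OrbMol v2, which is a neural network potential. The drawing fixes which atoms meet on each edge during the passage. In the flat form C5 lines up with C3, and N4 with C9. The drawing leaves several matters open. How far do the rings turn between the three points? How near do the methyl group on C5 and the hydrogen on C3 come to each other, and how near does N4 come to the ether side? Do the bond C8-C7 and the angle at C8 on the side of N4 give way at the top? How much energy does the passage take, and where does the end lie against the start? The twist of one ring against the other goes from about 65° in the starting form to 1° at the top of the barrier and to about 65° in the final form. At the top of the barrier the dihedral angle C5-C8-C7-C9 comes to 180°. On the edge where C5 faces C3, the closest contact at the top of the barrier is H6···H3 at 1.97 Å. Where N4 passes C9, the nearest approach is N4···C2 at 2.62 Å. This account follows that one route through the plane. A second flat form, C5 beside C9, was left out. The angle N4-C8-C7 is 116° in the starting form, 114° at the top of the barrier and 116° in the final form. C8-C7 moves from 1.49 Å in the starting form to 1.50 Å at the top of the barrier and to 1.49 Å in the final form. Gas-phase electronic energy is meant, counted from the starting form. The passage takes a climb of 11.1 kcal/mol to the saddle point. A single initial conformer underlies the barrier. The end lies at 0.5 kcal/mol against the start, which counts as level. The potential stands in for ωB97M-V with def2-TZVPD.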